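Formal charges and a cyano group mark the reacting atoms in `C[N+:8](C)([O-:2])[CH2:9][CH2:4]C#N>>C[N:8](C)[OH:2].N#C[CH:4]=[CH2:9]`. As drawn, from left to right, this step is a Cope elimination. The reactant is an amine oxide. N8 carries a formal positive charge and is bonded to two methyl groups, to the methylene carbon C9 and to O2, which carries a formal negative charge. C9 is bonded to C4, which bears the cyano group, H4 and a second hydrogen. H4 passes from C4 to O2: the C4-H4 bond breaks and the O2-H4 bond forms. The C9-N8 bond breaks, and C4-C9 rises to a double bond. Neither product carries a formal charge. N8 and O2 stand in dimethylhydroxylamine, `CN(C)O`, and C4 and C9 stand in acrylonitrile, `C=CC#N`. The zero of every barrier is the reactant at its lowest located minimum; the level is B3LYP-D3(BJ)/def2-SVP throughout, and the kind of energy is electronic; a solvent model enters by single points alone, on the geometries optimised in the gas phase. This step's barrier stands at 11.8 kcal/mol in the gas phase and at 12.2 kcal/mol in a conductor-like polarizable continuum model of acetonitrile: a change of +0.4 kcal/mol. With 73 steps of this class counted, the shift of the barrier has +4.5 kcal/mol as its median and +2.5 kcal/mol to +5.5 kcal/mol as the span of eight in ten; this step is one of the counted; it lies below that span. With a further step of the class in view, the estimate of the barrier in the conductor-like model of acetonitrile is the value in the gas phase plus 4.5 kcal/mol; the margin that goes with the estimate is 2.0 kcal/mol, the span's greatest distance from the median; that margin is on the change of medium alone. Carried out on this step, the rule gives 11.8 kcal/mol plus 4.5 kcal/mol, that is 16.3 kcal/mol, while the conductor-like model of acetonitrile gives 12.2 kcal/mol; the gap, 4.1 kcal/mol, lies outside the margin; without the 4.5 kcal/mol of the rule the gap is 0.4 kcal/mol, the smaller of the two: here the 4.5 kcal/mol takes the estimate further off.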